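`FC(F)(F)c1ccc(/[CH:7]=[CH:9]/[CH2:2][SiH3:8])cc1>>FC(F)(F)c1ccc([C@@H:7]([CH:9]=[CH2:2])[SiH3:8])cc1`

`C/[CH:7]=[CH:9]/[CH2:2][SiH3:8]>>C[C@H:7]([CH:9]=[CH2:2])[SiH3:8]`

Taken from left to right as drawn, the one reaction is a 1,3-silyl shift of an allylsilane and so is the other.

Same in both reactions: a chain of three carbons, C7, C9 and C2, and a silyl group whose silicon is Si8. On the left-hand side of the 4-(trifluoromethyl)phenyl member stands an allylsilane: Si8 is bonded to the methylene carbon C2, C2 to C9, and C9 is double-bonded to C7, which carries the 4-(trifluoromethyl)phenyl group. The left-hand side of the methyl member is drawn the same way, with a methyl group on C7. On the right-hand side of each member, C7 holds Si8, and C9 is double-bonded to C2, now a terminal methylene. For both members, Si8-C7 is new on the right-hand side and Si8-C2 is gone; C2-C9 rises to a double bond and C9-C7 drops to a single bond. The one group that differs between the members is the substituent on C7, so it sits directly on an atom whose bonds change, on both sides. On the left-hand side it stands on an alkene carbon, next to C9 and two bonds away from C2, the carbon holding Si8. On the right-hand side it shares C7 with Si8.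

What is compared throughout is the reaction energy at B3LYP-D3(BJ)/def2-SVP in the gas phase; either member's reaction energy is a difference between the reactant and the product, each at its lowest located minimum: right-hand side less left-hand side; lower means further towards the negative; at 1.0 kcal/mol or less apart, two reaction energies are too close to call; structures are not part of the comparison: reactants and products are those of B3LYP-D3(BJ)/def2-SVP, and so are the harmonic frequencies; in the free energies the temperature is 298.15 K and each molecule is an ideal gas at 1 atm.

In electronic energy the reaction energy of the 4-(trifluoromethyl)phenyl member is 6.5 kcal/mol and that of the methyl member 3.5 kcal/mol; the two differ by 3.0 kcal/mol, with the methyl member the lower.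

The 4-(trifluoromethyl)phenyl member has a reaction energy of 6.9 kcal/mol in free energy, the methyl member one of 4.3 kcal/mol; the difference comes to 2.6 kcal/mol, and the lower value belongs to the methyl member.

The difference, the methyl member's reaction energy less the 4-(trifluoromethyl)phenyl member's, is what a formal exchange would cost or give: the methyl member's reaction forwards together with the 4-(trifluoromethyl)phenyl member's backwards.

The step from electronic energy to free energy changes the reaction energy of the 4-(trifluoromethyl)phenyl member by +0.4 kcal/mol and that of the methyl member by +0.8 kcal/mol; the difference was -3.0 kcal/mol and becomes -2.6 kcal/mol: a change of 0.4 kcal/mol.

In this class, where 241 pairs of 183 reactions are counted, the median sizes are 0.4 kcal/mol for the shift of a reaction energy and 0.4 kcal/mol for the change of a difference; in eight pairs out of ten the change stays at 0.9 kcal/mol or less; 133 pairs can be ranked in electronic energy, and in free energy the ranking is unchanged in 111, reversed in none and lost, as too close, in 22; this pair was itself counted.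

For a pair of the class that was not counted, take the difference in free energy to be its value in electronic energy: within 0.9 kcal/mol of that value eight times out of ten; of the 133 ranked pairs the ranking survives in 111; in this class one reaction energy alone shifts no more than a difference changes: 0.4 kcal/mol against 0.4 kcal/mol in the median; whether the harmonic treatment is right in itself, these counts do not say.

Carried over unchanged, this pair's difference would be off by 0.4 kcal/mol, within the 0.9 kcal/mol allowed; and the methyl member keeps the lower reaction energy from electronic energy to free energy.

How often such an estimate holds was counted on some computed cases of the class; for further cases it may hold less often.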